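I start with what is drawn. The reactant is `O=C(O)C=C(O)O`, with labels `O[C:4](=[O:3])[CH:8]=[C:6](O)O`. C4 is the carbon of a carboxylic acid group. It carries a hydroxyl group and the doubly bonded oxygen O3. Next to it sits C8, which bears one hydrogen. C8 is doubly bonded to C6, and C6 carries two hydroxyl groups. The chain that matters to me runs O3, C4, C8, C6.

Now the product, `O[C:4]1=[CH:8][C:6](O)(O)[O:3]1`. O3 is bonded to C6, so a ring of four atoms has closed. C6-O3 forms. C6-C8 drops to a single bond. C4-C8 rises to a double bond. C4-O3 drops to a single bond. C6 ends up with three oxygens on it: its two hydroxyl groups and the ring oxygen.

What would one expect from these drawings alone? The forecaster reasoned that a small ring with a double bond inside it should be costly to close. It reasoned that the conjugation between the enediol unit and the acid group would be given up in the product. The forecaster judged the carbonyl oxygen to be a weak nucleophile, and it thought that C6 with its two hydroxyl groups would be a poor site for attack. The forecaster concluded that the barrier should be large. It reasoned that a product lying above the reactant should give a late transition state. The forecaster held that ring closure and double-bond shift would be coupled in one motion, so it expected a path in one stage.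

I commit to walking the path and watching the gap between C6 and O3. Two conventions are needed. On energies, barriers are counted from the minimum at the reactant end of the path; unless something else is named they are given in electronic energy, in the gas phase, at B3LYP-D3(BJ)/def2-SVP. On bonding, the bond orders are of Wiberg's kind, in the IAO basis and the charges are IAO charges.

I look at the reactant end of the stretch. 3% into the stretch of the path in which the bonds change, the electronic energy at B3LYP-D3(BJ)/def2-SVP in the gas phase stands at 59.3 kcal/mol above the minimum at the reactant end of the path; C6-O3 is 2.29 Å long (bond order 0.08).

Next I want the top of the profile, again with an eye on the same pair of atoms. 55% into that stretch the energy stands at 66.8 kcal/mol; C6-O3 is 1.99 Å long (bond order 0.36).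

How high is the climb? For the closure the calculation gives a 66.8 kcal/mol barrier in electronic energy above the minimum at the reactant end of the path at B3LYP-D3(BJ)/def2-SVP in the gas phase. With the second functional on the same geometries it gives a 62.1 kcal/mol barrier in electronic energy above the minimum at the reactant end of the path at ωB97M-V/def2-TZVP//B3LYP-D3(BJ)/def2-SVP in the gas phase. On the height, the blind forecast of 48.0 kcal/mol for the barrier in electronic energy above the minimum at the reactant end of the path at B3LYP-D3(BJ)/def2-SVP in the gas phase came out 18.8 kcal/mol too low.

Where does the saddle point stand among the bond changes? On that question, the blind forecast that the transition state would be late does not hold: judged by how far the bond changes have come, the transition state is central.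

Do the four bonds move as one event or in separate bouts? As for the course of the path, the forecast that the path would run in one stage holds: along the path the bonds change in one stage.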